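`C[Si](C)(C)/[C:3](=[CH:7]/[CH:1]=[N:9]/C)[CH3:5]`

A trimethylsilyl group sits on C3, and C3 also carries the methyl carbon C5, which holds H5. C3 is double-bonded to C7, C7 is joined to C1, and C1 is double-bonded to N9, which bears a methyl group of its own. The reaction as drawn is `C[Si](C)(C)/[C:3](=[CH:7]/[CH:1]=[N:9]/C)[CH3:5]>>C[Si](C)(C)[C:3](/[CH:7]=[CH:1]\[NH:9]C)=[CH2:5]`.

As drawn, from left to right, this step is a [1,5] sigmatropic shift of hydrogen from a methyl group, cis to the imine carbon and facing the lone pair of nitrogen, to the nitrogen of a 1-azadiene, giving a dienamine.

Which bonds must change? H5-C5 breaks and H5-N9 forms. Along the chain, C5-C3 rises to a double bond and C3-C7 drops to a single bond. C7-C1 rises to a double bond, and C1-N9 drops to a single bond.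

What would one expect from these structures alone? The path should run in one stage, with a single cyclic reorganization of electrons. The forecaster reasoned that the breaking of H5-C5 and the forming of H5-N9 would be simultaneous because the motion is one cyclic reorganization. The forecaster guessed its barrier from the need to carry the hydrogen over a distance while the pi system reorganizes. It thought that a nitrogen terminus would not drastically change that. A slightly uphill step should nudge the transition state toward the product end. The forecaster judged that this nudge would not be enough to make it late. The forecaster concluded that the transition state would be central.

The setting, unless another is named: electronic energy, B3LYP-D3(BJ)/def2-SVP, the gas phase, with a barrier measured from the minimum at the reactant end of the path. By bond order is meant the Wiberg bond order in the IAO basis.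

Where on the path does the transition state lie? The transition state comes at 45% of the stretch of the path in which the bonds change. The atom to look at there is H5, with its bonds to C5 and N9. 45% into the stretch of the path in which the bonds change, the electronic energy at B3LYP-D3(BJ)/def2-SVP in the gas phase stands at 25.7 kcal/mol above the minimum at the reactant end of the path; H5-N9 is 1.31 Å long (bond order 0.45), H5-C5 is 1.41 Å long (0.44).

How high is that transition state? The calculation gives a 29.7 kcal/mol barrier in electronic energy above the minimum at the reactant end of the path at ωB97M-V/def2-TZVP//B3LYP-D3(BJ)/def2-SVP in the gas phase. The path's own figure is a 25.7 kcal/mol barrier in electronic energy above the minimum at the reactant end of the path at B3LYP-D3(BJ)/def2-SVP in the gas phase. The blind forecast of 33.0 kcal/mol for the barrier in electronic energy above the minimum at the reactant end of the path at B3LYP-D3(BJ)/def2-SVP in the gas phase lies 7.3 kcal/mol over the calculated value.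

How do H5-C5 and H5-N9 compare along the path? H5-C5 is half changed at 44% of the stretch of the path in which the bonds change, and H5-N9 is half changed at 45% of that stretch. The blind forecast that the two bonds would change together along the path is left without a verdict here.

The blind forecast that the transition state would be central holds: the two forming and breaking bonds have made 52% of their change in bond order at the transition state, on average: by that measure (under 40% early, over 60% late) it is central; where it lies on the way, in per cent of the stretch, is another measure.

As for the shape of the path, the blind forecast that the path would run in one stage holds: the path runs in one stage.

The atom to look at next is again H5. 99% into the stretch of the path in which the bonds change, the electronic energy at B3LYP-D3(BJ)/def2-SVP in the gas phase stands at 10.0 kcal/mol above the minimum at the reactant end of the path; H5-N9 is 1.02 Å long (bond order 0.83), H5-C5 is 1.94 Å long (0.05).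

The point at 99% of that stretch is not the path's end: its energy stands 7.3 kcal/mol above the minimum at the product end of the path. The step has a 2.7 kcal/mol reaction energy in electronic energy between the minima at the two ends of the path at B3LYP-D3(BJ)/def2-SVP in the gas phase.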